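In `CC(C)[CH:5]=[N+:3]=[C-:2]C.[CH4:8]>>CC(C)[CH2:5][N:3]=[C:2](C)[CH3:8]` the bonds to be made are C8-C2 and C5-H8, and the bond to be broken is C8-H8. In this step a carbon-carbon bond forms, a carbon-hydrogen bond forms, a carbon-hydrogen bond breaks and a carbon-nitrogen double bond becomes a single bond; the steps of its class, steps that start from two molecules, taken from a public data set and computed anew, all share this pattern of bonds between the same elements. Of a structure only the changing bonds, and which of them have an atom in common, decide on membership; 10 non-hydrogen atoms is the largest member's size.

What are the two molecules? One is an open chain built on C5, N3 and C2. N3 stands between the two carbons, is drawn with a double bond to each and carries a formal positive charge. The other molecule is methane, C8 with four hydrogens, of which H8 is one.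

What sits at the reacting atoms of the chain? C5 bears an isopropyl group and one hydrogen. C2 bears a methyl group and a formal negative charge, and it has no hydrogen.

Which part of methane ends up on which end of the chain? C8-H8 breaks; C8, with its three remaining hydrogens, forms the new bond to C2, and H8 forms the new bond to C5. In the same step C5-N3 drops to a single bond.

What is new in the product? C2 bears two methyl groups, C5 bears two hydrogens beside its isopropyl group, and the formal charges on N3 and C2 are gone.

In this class two molecules meet at the saddle point; level, geometries and harmonic frequencies: B3LYP-D3(BJ)/def2-SVP, gas phase; both barriers count from the separated molecules. Zero-point energy is what a molecule's vibrations keep at absolute zero; a barrier takes in its change from starting point to saddle point. This step's barrier goes from 39.2 kcal/mol in electronic energy to 38.2 kcal/mol with zero-point energy: by -1.0 kcal/mol. -0.9 kcal/mol is the median correction over 64 of the class's steps, and -1.6 kcal/mol to -0.2 kcal/mol holds four in five of them; the step told here lies inside that range. To estimate a further step of this class, take 0.9 kcal/mol off its electronic barrier and expect to be within 0.7 kcal/mol, as for at least four in five counted steps. On this step the rule predicts 38.3 kcal/mol, the calculation finds 38.2 kcal/mol, 0.1 kcal/mol away, inside the margin.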